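`CC[N:6]=[N+:1]=[N-:7].CCO[C:9](C)=[CH2:2]>>CCO[C@@:9]1(C)[N:6](CC)[N:1]=[N:7][CH2:2]1`

`CC[N:6]=[N+:1]=[N-:7].C[C:9](C=O)=[CH2:2]>>CC[N:6]1[N:1]=[N:7][CH2:2][C@@:9]1(C)C=O`

The two reactions shown share their class: either one, taken from left to right as drawn, is a 1,3-dipolar cycloaddition of an azide to an alkene.

The ethoxy member and the formyl member differ at a single place: the ethoxy group on C9 of the one is a formyl group on C9 of the other. On the left-hand side of each stand two separate molecules. One is the azide, a chain N6, N1, N7 with an ethyl group on N6, a positive formal charge on N1 and a negative one on N7. The other is the alkene, with a double bond C9-C2; C2 is a methylene end, and C9 bears a methyl group and the changed group. On the right-hand side of each stands one molecule, a five-membered ring of N6, N1, N7, C2 and C9, with no formal charges. Two bonds are new in both members: N6-C9 forms and N7-C2 forms. C9-C2 drops to a single bond, and N6-N1 drops to a single bond; no bond is gone altogether. The changed group sits directly on an atom whose bonds change, C9, on both sides: in the ethoxy member it is joined to C9 through its oxygen, in the formyl member through its carbonyl carbon. On the right-hand side C9 has N6 and C2 as ring neighbours.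

Lower means more negative or less positive, and a lower member is named only where the two differ by more than 1.0 kcal/mol; both reaction energies are defined alike: the difference between the separate, relaxed molecules of the two sides, with the left-hand side subtracted; the four numbers rest on the structures optimised at B3LYP-D3(BJ)/def2-SVP; only the level changes; the reaction energies stay electronic and in the gas phase.

At B3LYP/def2-SVP, -19.5 kcal/mol is computed as the reaction energy of the ethoxy member, -16.3 kcal/mol as that of the formyl member; the ethoxy member's reaction energy is the lower of the two, by 3.2 kcal/mol.

The ethoxy member's reaction energy at B3LYP-D3(BJ)/def2-SVP amounts to -27.7 kcal/mol, the formyl member's to -24.2 kcal/mol, so that the ethoxy member lies 3.5 kcal/mol lower.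

The difference, the formyl member's reaction energy less the ethoxy member's, is what a formal exchange would cost or give: the formyl member's reaction forwards together with the ethoxy member's backwards.

Putting B3LYP-D3(BJ)/def2-SVP in place of B3LYP/def2-SVP shifts the ethoxy member's reaction energy by -8.2 kcal/mol and the formyl member's by -7.9 kcal/mol; with its sign, the difference is +3.2 kcal/mol before and +3.5 kcal/mol after the change, 0.3 kcal/mol apart.

For 490 pairs from 505 reactions of the class, a pair's difference changes by a median of 0.7 kcal/mol, against 7.2 kcal/mol for a reaction energy alone, both as sizes; in eight pairs out of ten the change is 1.2 kcal/mol or less; of 353 pairs with a lower member at B3LYP/def2-SVP, that member is still the lower at B3LYP-D3(BJ)/def2-SVP in 310, the other one in none, and the call is too close in 43; this pair is part of that count.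

On a further pair from this class, estimate the difference at B3LYP-D3(BJ)/def2-SVP by the one at B3LYP/def2-SVP; eight times out of ten the two lie within 1.2 kcal/mol; the ranking is kept in 310 of 353 ranked pairs; single reaction energies are shifted at least twice as much, 7.2 kcal/mol against 0.7 kcal/mol in the median; the 1.2 kcal/mol reflects how the differences scatter, not how accurate either level is.

Held against that rule, this pair's difference changes by 0.3 kcal/mol, within the rule's 1.2 kcal/mol; the ethoxy member stays the lower member, at B3LYP/def2-SVP and at B3LYP-D3(BJ)/def2-SVP.

How often such an estimate holds was counted on some computed cases of the class; for further cases it may hold less often.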